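The groups around the reacting atoms can be read straight off the drawing: `O=[C:7](C(=O)/C=C/C(=O)Nc1sc2CCCCc2c1C#N)[O-:3].C=C[CH2:6][Br:4]>>O=C(/C=C/C(=O)Nc1sc2CCCCc2c1C#N)[C:7]([O:3][CH2:6]C=C)=O.[Br-:4]`. O3 is the negatively charged oxygen of a carboxylate. Its carbon, C7, is bonded to a ketone carbonyl, and that ketone belongs to a chain with a carbon-carbon double bond and an amide. The amide nitrogen sits on a sulfur ring that also bears the cyano group. On the other partner, C6 is a methylene carbon bonded to Br4 and to a vinyl group. Between the two sides, O3-C6 forms and C6-Br4 breaks. As drawn, the step is a halide displacement at carbon by a carboxylate.

What should such a pair do? The forecaster reasoned that the neighbouring ketone carbonyl should pull charge away from the carboxylate. It mistakenly expected the conjugated chain and the cyano-bearing ring to spread the charge further, though resonance shares a carboxylate's charge only between its oxygens. The forecaster argued that this anion should attack less eagerly than a simple carboxylate. It thought that the vinyl group next to C6 should help the substitution. The forecaster assumed that bromide should be a good leaving group. It judged that C6 should be easy to reach. The forecaster expected a clearly positive free energy barrier from this balance. It pictured C6-Br4 moderately stretched at the saddle point. The forecaster expected O3-C6 to be long there.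

Now the saddle point itself. The optimised structure has 2.00 Å for O3-C6 and 2.51 Å for C6-Br4 at the transition state. The forecast of 2.05 Å for O3-C6 ended up 0.05 Å too long. The guess of 2.33 Å for C6-Br4 was 0.18 Å too short. For scale, the calculation returns C6-Br4 measuring 1.97 Å at the reactant end and O3-C6 at 1.45 Å at the product end. The three atoms at the reacting carbon form an angle, with O3-C6-Br4 at 169° in the transition state.

How far have the bonds changed? GFN2-xTB gave charges and Wiberg bond orders. The saddle point carries a bond order of 0.32 for O3-C6 at the transition state and a bond order of 0.45 for C6-Br4. The carboxylate end of the substrate shows a bond order of 1.37 for C7-O3.

Which partner gives up electrons? The substrate has given up charge at the saddle point, and the allyl bromide has taken up charge at the transition state.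

How high is the climb? The origin of geometries and energies is OrbMol v2 (a neural network potential). Barriers count from the separated molecules, as gas-phase free energy (low modes after Grimme, 1 atm and 298 K), save where noted. This step has a barrier that comes to 17.9 kcal/mol. The blind forecast of 14.0 kcal/mol for the barrier ended up 3.9 kcal/mol too low. The barrier belongs to a single starting conformer.

What remains is the balance between the two sides. For that balance, the calculation yields a 2.8 kcal/mol reaction energy between the isolated, relaxed molecules of both sides. The potential was fitted to ωB97M-V/def2-TZVPD. In a polar solvent, which stabilises the halide ion, such an alkylation as a rule runs downhill; the uphill reaction energy holds for the gas phase.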